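Which bonds change, between which atoms, in the step `CC(N)(C[CH2:6][CH2:2][OH:8])[C:1](O)=[O:4]>>CC1(N)C[CH2:6][C:1]1(O)[OH:4].[O:8]=[CH2:2]`, and what does each reacting atom bear once it is over?

The ring in which the bonds change holds six atoms at the saddle point: C1, O4, H8, O8, C2 and C6, taken in turn round it. In this step, as in every member of its class, a carbon-carbon bond forms, a hydrogen-oxygen bond forms, a carbon-carbon bond breaks, a hydrogen-oxygen bond breaks, a carbon-oxygen single bond becomes a double bond and a carbon-oxygen double bond becomes a single bond; the members are steps that start from one molecule, all from two public data sets and recomputed here. Of a structure only the changing bonds, and which of them have an atom in common, decide on membership; 10 non-hydrogen atoms is the largest member's size.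

The reactant, `CC(N)(C[CH2:6][CH2:2][OH:8])[C:1](=[O:4])O`, is an amino acid. Its alpha carbon bears four different groups: a methyl group, an amino group, the carboxylic acid group and a three-carbon chain that ends in a hydroxyl group. C1 is the carbon of the acid group: it is bonded to the alpha carbon, carries a double bond to O4 and holds a hydroxyl group of its own, which lies outside the ring of reacting atoms. C2 is the methylene carbon at the end of the chain, bonded to C6 and to O8, and O8 carries H8. C6 is the methylene carbon in the middle of that chain, and its other neighbour is the methylene group on the alpha carbon.

Two bonds form and two break. On carbon, C2-C6 breaks and C6-C1 forms. On hydrogen, O8-H8 breaks and O4-H8 forms. C2-O8 rises to a double bond, and C1-O4 drops to a single bond. The new C6-C1 bond closes a four-membered carbon ring in `CC1(N)C[CH2:6][C:1]1(O)[OH:4]`, made up of C1, C6, the methylene group next to C6 and the alpha carbon. C1 now bears two hydroxyl groups, one of them O4 with the former H8. C2 and O8 end up in a separate molecule, formaldehyde, `C=O`.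

Both barriers count from the minimum at the reactant end of the path, at B3LYP-D3(BJ)/def2-SVP, with geometries and harmonic frequencies of that level, as an ideal gas at 298.15 K and 1 atm; in this class one molecule passes through the saddle point. To reach a free energy of activation the electronic barrier is corrected for zero-point energy, for thermal enthalpy and, through minus the temperature times its change, for entropy. This step has an electronic barrier of 75.3 kcal/mol; in free energy it stands at 71.2 kcal/mol: a correction of -4.1 kcal/mol. 162 steps counted for the class: a median correction of -2.6 kcal/mol, four in five between -4.0 kcal/mol and -1.5 kcal/mol; this step's correction lies under that range. To estimate a further step of this class, take 2.6 kcal/mol off its electronic barrier and expect to be within 1.4 kcal/mol, as for at least four in five counted steps. 75.3 kcal/mol less 2.6 kcal/mol leaves 72.7 kcal/mol; computed: 71.2 kcal/mol; the gap, 1.5 kcal/mol, lies outside the margin.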